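`CC(C)(C)[C@@H:8]([C:5](=[O:1])[O-:4])[N+:7](=[O:2])[O-:3]`

Study notes: one saddle point, and what "the barrier" means for it.

C8 carries a hydrogen, a tert-butyl group, a carboxylate group through C5 and a nitro group through N7. C5 holds O1 and O4, and the negative formal charge of the carboxylate sits on O4. N7 holds O2 and O3, with a positive formal charge on N7 and a negative one on O3.

The step as drawn: `CC(C)(C)[C@@H:8]([C:5](=[O:1])[O-:4])[N+:7](=[O:2])[O-:3]>>CC(C)(C)/[CH:8]=[N+:7](\[O-:2])[O-:3].[C:5](=[O:1])=[O:4]`

The step drawn here, read from left to right, is a loss of carbon dioxide from a nitroacetate anion.

Reading the drawing from left to right, C5-C8 breaks. C8-N7 rises to a double bond. N7-O2 drops to a single bond. O4-C5 rises to a double bond. Each side carries one net negative charge: on the right it belongs to the fragment with the tert-butyl group, and the carbon dioxide has none.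

The structures give no energies, so the questions stay open. How high is the saddle point? How far does that figure move when the structures stay put and only the level changes? And where does the path end, counted from the reactant?

Now the convention for these notes. The setting, unless another is named: electronic energy, ωB97M-V/def2-TZVP//B3LYP-D3(BJ)/ma-def2-SVP (with p functions on hydrogen), a conductor-like polarizable continuum model of water, with a barrier measured from the reactant at its lowest located minimum; the geometries were optimised in that medium too.

For this saddle point the calculation finds a barrier that comes to 19.8 kcal/mol above the reactant at its lowest located minimum, in electronic energy at ωB97M-V/def2-TZVP//B3LYP-D3(BJ)/ma-def2-SVP (with p functions on hydrogen) in a conductor-like polarizable continuum model of water.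

That is one figure for the barrier, and the same saddle point carries others. What happens when the level is swapped on unchanged geometries?

Level after level on the same structures (the saddle point and the minima on both sides, from B3LYP-D3(BJ)/ma-def2-SVP (with p functions on hydrogen)), the barrier in electronic energy above the reactant at its lowest located minimum in a conductor-like polarizable continuum model of water reads 16.5 kcal/mol at B3LYP-D3(BJ)/ma-def2-SVP (with p functions on hydrogen), 18.4 kcal/mol at M06-2X/def2-TZVP, 17.6 kcal/mol at PBE0-D3(BJ)/def2-TZVP, 18.8 kcal/mol at ωB97X-D/def2-TZVP and 19.8 kcal/mol at ωB97M-V/def2-TZVP.

Last question: where does the step lead?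

The path shows an 11.1 kcal/mol reaction energy between the minima at the two ends of the path, in electronic energy at B3LYP-D3(BJ)/ma-def2-SVP (with p functions on hydrogen) in a conductor-like polarizable continuum model of water.

The step ends with an 11.5 kcal/mol reaction energy between the minima at the two ends of the path, in electronic energy at ωB97M-V/def2-TZVP//B3LYP-D3(BJ)/ma-def2-SVP (with p functions on hydrogen) in a conductor-like polarizable continuum model of water.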